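Bonds to make and break, by atom label, in this step: `C[C:10](C)=[CH2:2].Clc1ccc([C:4](=[O:1])[O:3][OH:7])cc1>>C[C:10]1(C)[CH2:2][O:7]1.Clc1ccc([C:4]([OH:1])=[O:3])cc1`. As drawn, from left to right, this step is an epoxidation of an alkene by a peracid (the Prilezhaev reaction).

Three bonds form, C2-O7, C10-O7 and H7-O1, and two break, O7-H7 and O7-O3. On the left stand two molecules. The alkene is `C[C:10](C)=[CH2:2]`: C2 is a methylene end carrying two hydrogens, and C10 carries two methyl groups and no hydrogen. The peracid is `Clc1ccc([C:4](=[O:1])[O:3][OH:7])cc1`: C4 is bonded to a benzene ring that has a chlorine para to it, and it holds O1 by a double bond and O3 by a single bond; O3 is joined to O7, and O7 carries H7.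

On the right stand two molecules as well. The epoxide `C[C:10]1(C)[CH2:2][O:7]1` has a three-membered ring. Its ring atoms are C2, C10 and O7. The acid is `Clc1ccc([C:4]([OH:1])=[O:3])cc1`, a benzoic acid with a chlorine para to the carboxylic acid group.

O7 leaves O3 and passes to the two alkene carbons, and it goes there without hydrogen: H7 leaves O7 and passes to O1. C2-C10 drops to a single bond. At C4, O3-C4 rises to a double bond and C4-O1 drops to a single bond. O1 is now the hydroxyl oxygen of the acid, bearing the former H7, and O3 is its carbonyl oxygen.

The energies are electronic, in the gas phase; each reaction energy is taken between the separate, relaxed molecules of the two sides; one set of geometries, optimised at B3LYP-D3(BJ)/def2-SVP, serves both levels. From M06-2X/def2-TZVP to ωB97M-V/def2-TZVP this step's reaction energy goes from -55.2 kcal/mol to -52.0 kcal/mol, a shift of +3.2 kcal/mol. Among the 503 steps counted for this class, the shift has its median at +3.1 kcal/mol; +2.5 kcal/mol to +3.8 kcal/mol holds eight of ten; this step, one of those counted, lies inside that span. On a further step of the class, the estimate of the reaction energy at ωB97M-V/def2-TZVP is the value at M06-2X/def2-TZVP plus 3.1 kcal/mol, with a margin of 0.7 kcal/mol, as far as that span reaches from the median; the margin tells how well the one level can stand in for the other in this class, not how accurate either is. On this step: -55.2 kcal/mol plus 3.1 kcal/mol gives -52.1 kcal/mol; the calculation at ωB97M-V/def2-TZVP has -52.0 kcal/mol; the two values lie 0.1 kcal/mol apart, inside the margin.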